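`C[c:8]1cc(N)[cH:3][nH:4]1`

Question: what does a methyl group on C8 in place of hydrogen do to the shift of H3 from C3 to N4 in an aminopyrrole?

Two bonds carry the step. N4-H3 forms and C3-H3 breaks. C3 and N4 are neighbours in the five-membered ring, and H3 passes from one to the other through a ring of three atoms: C3, N4 and H3. The methyl member reacts as `C[c:8]1cc(N)[cH:3][nH:4]1>>C[C:8]1=CC(N)=[C-:3][NH2+:4]1` and the hydrogen member as `Nc1c[cH:8][nH:4][cH:3]1>>NC1=[C-:3][NH2+:4][CH:8]=C1`. In each product as drawn, C3 bears a formal negative charge, and N4, now holding two hydrogen atoms, bears a formal positive charge.

The one change sits on C8. C8 is the ring carbon bonded to N4 on the side away from C3. It takes no part in the forming or the breaking bond, but it stands next to N4, the atom that receives H3. The amino group and the rest of the ring are alike in both members.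

Three things are open. How high is the barrier in each member? How far have the two bonds come at each transition state, and how long are they there? Where does the step end in energy?

The barrier comes up now, and a convention is needed for it: what follows is electronic energy at ωB97M-V/def2-TZVP on geometries from B3LYP-D3(BJ)/def2-SVP in the gas phase wherever nothing else is named, with each barrier counted from the minimum at the reactant end of the path. At this level of theory, the barrier for the hydrogen member, 85.1 kcal/mol, and that for the methyl member, 84.9 kcal/mol, are about the same. Going from one member to the other, the calculation finds that the barrier of the methyl member and that of the hydrogen member lie 0.2 kcal/mol apart, which counts as about the same.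

Now the transition states. N4 is the reacting atom beside the varied position. N4-H3 is the bond to ask about at the start, and C3-H3 comes next. For the methyl member the calculation gives 1.15 Å for N4-H3 and 1.46 Å for C3-H3 at the transition state of the methyl member. For the hydrogen member it gives 1.15 Å for N4-H3 and 1.46 Å for C3-H3 at the transition state of the hydrogen member.

How far each bond has changed is read from bond orders, and the bond orders are of Wiberg's kind, in the IAO basis, at B3LYP-D3(BJ)/def2-SVP. By this count, the two forming and breaking bonds have made 66% of their change in bond order on average at the transition state of the methyl member, and C3-H3 and N4-H3 are about equally far along at the transition state of the methyl member. The calculation also finds that at the transition state of the hydrogen member, C3-H3 and N4-H3 are about equally far along. As for the place of the saddle point on the path, the transition state is late in both members. Setting the two side by side at this level, the two members are about the same in the N4-H3 distance, the C3-H3 distance, the mean share of their change in bond order that the two forming and breaking bonds have made and the synchronicity, all at the transition state.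

There remains the end of the step, the charge-separated product drawn above. At this level of theory, the reaction energy in electronic energy between the minima at the two ends of the path at ωB97M-V/def2-TZVP//B3LYP-D3(BJ)/def2-SVP in the gas phase for the hydrogen member, 73.3 kcal/mol, and that for the methyl member, 73.1 kcal/mol, are about the same.

At the level of the geometries themselves, the calculation gives an 88.3 kcal/mol barrier at B3LYP-D3(BJ)/def2-SVP for the methyl member and an 88.6 kcal/mol barrier at B3LYP-D3(BJ)/def2-SVP for the hydrogen member.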